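`C[C:8]1=[CH:4]C[CH:5]=[CH:1]1.CC(=O)OC[CH:6]=[O:3]`

Which quantity moves along with the barrier when all we change is the group on C6 of the aldehyde? We write one member on the board: `C[C:8]1=[CH:4]C[CH:5]=[CH:1]1.CC(=O)OC[CH:6]=[O:3]>>CC(=O)OC[C@H:6]1[C@@H:4]2C[C@@H:5]([CH:1]=[C:8]2C)[O:3]1`. The diene `C[C:8]1=[CH:4]C[CH:5]=[CH:1]1` is common to all five members, and C8 carries its methyl group. The partner is an aldehyde with C6 as its carbonyl carbon and O3 as its carbonyl oxygen. Two bonds form, C4-C6 and C5-O3, and the reacting atoms make a ring of six atoms at the transition state. Reading the product, C6-O3 drops to a single bond, C4-C8 and C1-C5 drop to single bonds, and C8-C1 rises to a double bond.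

What differs between the members is the group on C6, and it hangs directly on a carbon that takes up a new bond. We sort the five aldehydes by the atom that joins that group to C6. In `CCCC=O`, the propyl member, this carbon carries carbon and hydrogen alone. In `CC(=O)OCC=O`, the acetoxymethyl member, it carries one oxygen. In the remaining three it carries two atoms other than carbon and hydrogen: two fluorines in `O=CC(F)F`, the difluoromethyl member; two ring oxygens in `O=CC1OCCO1`, the 1,3-dioxolan-2-yl member; and a ring oxygen and a ring nitrogen in `O=Cc1ncco1`, the oxazol-2-yl member.

How high is the climb for each? We need energies now: what follows is electronic energy at ωB97M-V/def2-TZVP on geometries from B3LYP-D3(BJ)/def2-SVP in the gas phase, with each barrier counted from the separated molecules, wherever nothing else is named. We set two aldehydes side by side, and the barrier in electronic energy above the separated molecules at ωB97M-V/def2-TZVP//B3LYP-D3(BJ)/def2-SVP in the gas phase for the oxazol-2-yl member, 14.2 kcal/mol, is lower than that for the acetoxymethyl member, 16.6 kcal/mol. Two others make the next pair: the barrier in electronic energy above the separated molecules at ωB97M-V/def2-TZVP//B3LYP-D3(BJ)/def2-SVP in the gas phase for the propyl member, 20.2 kcal/mol, is higher than that for the difluoromethyl member, 11.2 kcal/mol. The remaining aldehyde comes out with a barrier of 12.2 kcal/mol in electronic energy above the separated molecules at ωB97M-V/def2-TZVP//B3LYP-D3(BJ)/def2-SVP in the gas phase for the 1,3-dioxolan-2-yl member. Across the five, the calculation finds a range of 9.0 kcal/mol between the lowest and the highest value of the barrier in electronic energy above the separated molecules at ωB97M-V/def2-TZVP//B3LYP-D3(BJ)/def2-SVP in the gas phase in the series.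

What changes from one aldehyde to the next along with that climb? We start with the whole reaction: in rising order of the reaction energy in electronic energy between the separate, relaxed molecules of the two sides at ωB97M-V/def2-TZVP//B3LYP-D3(BJ)/def2-SVP in the gas phase: the difluoromethyl member, -20.4 kcal/mol; the 1,3-dioxolan-2-yl member, -17.7 kcal/mol; the acetoxymethyl member, -14.8 kcal/mol, and the oxazol-2-yl member, -14.6 kcal/mol, about the same; the propyl member, -12.0 kcal/mol. Does the reaction energy go along with the barrier here? Among the five members, in every pair that differs in both, the lower barrier in electronic energy above the separated molecules at ωB97M-V/def2-TZVP//B3LYP-D3(BJ)/def2-SVP in the gas phase goes with the lower reaction energy between the separate, relaxed molecules of the two sides; in one further pair the barrier differs though the reaction energy does not. Now we look at the geometry of the transition states.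

In the optimised structures we find lengths of 1.99 Å for C4-C6 and 2.03 Å for C5-O3 at the transition state of the oxazol-2-yl member, lengths of 1.96 Å for C4-C6 and 2.09 Å for C5-O3 at the transition state of the propyl member, and lengths of 1.96 Å for C4-C6 and 2.11 Å for C5-O3 at the transition state of the acetoxymethyl member. The remaining two show lengths of 1.95 Å for C4-C6 and 2.17 Å for C5-O3 at the transition state of the difluoromethyl member and lengths of 1.91 Å for C4-C6 and 2.20 Å for C5-O3 at the transition state of the 1,3-dioxolan-2-yl member. And the C5-O3 distance at the transition state, does it go along with the barrier? Among the five members, in six of the eight pairs that differ in both, the lower barrier in electronic energy above the separated molecules at ωB97M-V/def2-TZVP//B3LYP-D3(BJ)/def2-SVP in the gas phase goes with the longer C5-O3 distance at the transition state, in the other two with the shorter; in one further pair the barrier differs though that distance does not. Bond orders are Wiberg bond orders in the IAO basis, at B3LYP-D3(BJ)/def2-SVP.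

How far has each new bond come at the saddle point? The transition state is central in all five members. At the transition state of the difluoromethyl member, C4-C6 is further along than C5-O3, and at the transition state of the propyl member, C4-C6 is further along than C5-O3. C4-C6 is further along than C5-O3 at the transition state of the acetoxymethyl member. At the transition state of the 1,3-dioxolan-2-yl member, C5-O3 is less advanced than C4-C6. C4-C6 has covered 55% of the way to its product bond order at the transition state of the 1,3-dioxolan-2-yl member, and C5-O3 has covered 28% of the way to its product bond order. That leaves the oxazol-2-yl member, where we read the two numbers as they stand. C4-C6 has covered 53% of the way to its product bond order at the transition state of the oxazol-2-yl member, and C5-O3 has covered 40% of the way to its product bond order.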